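Groups on the reacting atoms first, read straight off the drawing: `C1CC1[N+:8](=[CH2:2])[O-:3].CN(C)C(=O)[C:5]#[N:4]>>CN(C)C(=O)[C:5]1=[N:4][CH2:2][N:8](C2CC2)[O:3]1`. N8 carries a cyclopropyl ring, a double bond to C2 and a single bond to O3; N8 has the formal plus charge and O3 the formal minus charge. C2 is a methylene end: two hydrogens, N8, and nothing else. In the other molecule, C5 carries the carbonyl carbon of a dimethylamide group and a triple bond to N4, and N4 is the cyano nitrogen, bonded to C5 alone. As drawn, from left to right, this step is a 1,3-dipolar cycloaddition of a nitrone to a nitrile.

Now, what has to change? C2, N8 and O3 take part from one molecule, C5 and N4 from the other; the cyclopropyl ring and the dimethylamide group stand on these atoms and hold no bond that changes. Two bonds form: C2-N4 joins the methylene end to the cyano nitrogen, and O3-C5 joins the oxygen to the cyano carbon. The drawn pairing leaves C2 and C5 unbonded, and O3 and N4 as well. C2-N8 drops to a single bond. N4-C5 drops from a triple to a double bond. N8-O3 is drawn single on both sides, so the drawing shows no change there.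

New in `CN(C)C(=O)[C:5]1=[N:4][CH2:2][N:8](C2CC2)[O:3]1` is a five-membered ring of C5, N4, C2, N8 and O3, with the formal charges gone. N8 now bears the cyclopropyl ring, C2 and O3, all by single bonds; C2 is a ring methylene between N4 and N8; C5 holds the dimethylamide group, O3 and the double bond to N4.

Geometries from B3LYP-D3(BJ)/def2-SVP; on them electronic energies in the gas phase, barriers from the separated molecules. The barrier of this step: 6.3 kcal/mol at B3LYP-D3(BJ)/def2-SVP; 11.4 kcal/mol at B3LYP-D3(BJ)/def2-TZVP; the move, +5.1 kcal/mol. For that change the class's median is +4.7 kcal/mol over 36 steps computed alike; eight of ten lie between +4.1 kcal/mol and +5.8 kcal/mol; this step lies inside that span. A next step of this class computed alike: its barrier at B3LYP-D3(BJ)/def2-SVP plus the class's median, give or take 1.1 kcal/mol, is what to expect at B3LYP-D3(BJ)/def2-TZVP: it held in eight of ten or more of these steps. For this step too the sum came within the allowance: 11.0 kcal/mol, 0.4 kcal/mol from its barrier at B3LYP-D3(BJ)/def2-TZVP; without the median added the miss is 5.1 kcal/mol; this step is itself among the 36 steps counted.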